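`C/[N:6]=[CH:9]/[CH-:4][N+:8]#[C:7]c1ccncc1`

Which bonds have to be made and broken, and does C7-N6 stand among them? Take the drawing: `C/[N:6]=[CH:9]/[CH-:4][N+:8]#[C:7]c1ccncc1>>C[n:6]1[cH:9][cH:4][n:8][c:7]1-c1ccncc1`.

As drawn, from left to right, this step is a ring closure of a C-imidoyl nitrile ylide to an imidazole.

C7-N6 is the one bond that has to be made, and no bond has to be broken outright. What does the reactant look like? It is an open chain of N6, C9, C4, N8 and C7, with a formal negative charge on C4 and a formal positive charge on N8. N6 carries a methyl group and a double bond to C9, and C9 and C4 each carry one hydrogen. C7 is triply bonded to N8 and carries a pyridyl group, joined through the ring carbon opposite the pyridine nitrogen. Closing C7-N6 gives a five-membered ring. What happens to the other bonds? C9-N6 drops to a single bond, C4-C9 rises to a double bond, and C7-N8 is drawn triple in the reactant and double in the product. The product is a neutral imidazole, with the methyl group on N6 and the pyridyl group on C7.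

Barriers are heights above the reactant at its lowest located minimum; the level is B3LYP-D3(BJ)/def2-SVP throughout, and the kind of energy is electronic; a solvent model enters by single points alone, on the geometries optimised in the gas phase.

This step's barrier stands at 1.5 kcal/mol in the gas phase and at 1.9 kcal/mol in a conductor-like polarizable continuum model of toluene: a change of +0.4 kcal/mol.

Across the 77 steps counted in this class, the shifts centre on a median of +0.5 kcal/mol, with eight of ten inside +0.2 kcal/mol to +0.7 kcal/mol; this step belongs to those counted and lies within that span.

Should a further step of the class come up, its barrier in the gas phase plus 0.5 kcal/mol stands for the one in the conductor-like model of toluene, in most cases within 0.3 kcal/mol, the farthest that the span runs from its median; what the margin covers is the shift's spread among the counted steps, not a model's error; more than half of the median shift is margin here (0.3 kcal/mol of 0.5 kcal/mol): the direction carries to a further step, the size much less so.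

With this step's own numbers the rule reads 1.5 kcal/mol plus 0.5 kcal/mol, or 2.0 kcal/mol, and the calculation in the conductor-like model of toluene has 1.9 kcal/mol; the two lie 0.1 kcal/mol apart, inside the margin; the barrier in the gas phase, left as it is, lies 0.4 kcal/mol from the value computed in the conductor-like model of toluene.

How often such an estimate holds was counted on some computed cases of the class; for further cases it may hold less often.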